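`C=CC[N:5]=[N+:6]=[N-:2].CC[C:4](C)=[CH2:1]`

Notes to self on the azide plus alkene ring closure. The bonds change in a ring of five atoms: C1, C4, N2, N6, N5. Three of them come from the azide `C=CC[N:5]=[N+:6]=[N-:2]`, where N5 carries the allyl group, N6 is the middle nitrogen with the formal positive charge, and N2 is the terminal nitrogen with the formal negative charge. The other two come from the alkene `CC[C:4](C)=[CH2:1]`, where C1 is the methylene end and C4 carries a methyl and an ethyl group. The product is `C=CC[N:5]1[N:6]=[N:2][C@:4](C)(CC)[CH2:1]1`, a five-membered ring as drawn.

Reading the drawings against each other. N5-C1 forms, which joins the allyl-bearing nitrogen to the methylene end. N2-C4 forms, which joins the terminal nitrogen to the carbon with the two alkyl groups. C1-C4 drops to a single bond. N5-N6 drops to a single bond. N6 and N2 stay doubly bonded in the drawing of the product, and the formal charges on them are gone. C4 ends up with four different neighbours, so it is a stereocentre in the product. The second alkene, the one in the allyl group, is the same on both sides of the arrow and takes no part.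

Questions I want answered while walking along the path. Does the path have an intermediate, or does it go through in one go? Where on the path does the transition state lie? How high is the climb? How long are the two new bonds at either end of the stretch in which the bonds change?

Conventions, so that I do not mix things up later: by bond order is meant the Wiberg bond order in the IAO basis, by charge the IAO charge. For the energies, barriers are counted from the complex of the two partners; unless something else is named they are given in electronic energy, in the gas phase, at B3LYP-D3(BJ)/def2-SVP.

Start at the reactant end and look at the two gaps that have to close, nitrogen to carbon on each side of the ring. In the calculation, at 1% of the stretch of the path in which the bonds change the electronic energy at B3LYP-D3(BJ)/def2-SVP in the gas phase is 10.2 kcal/mol above the complex of the two partners, with N5-C1 at 2.53 Å (bond order 0.06), N2-C4 at 2.63 Å (0.05).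

Next thing to look at is the top of the path, with the same two contacts in view. There, at 42% of that stretch the energy is 19.0 kcal/mol, with N5-C1 at 2.16 Å (bond order 0.32), N2-C4 at 2.18 Å (0.33). On the position of the top, judged by how far the bond changes have come, the transition state is early. As for the number of stages, the path runs in one stage.

How do the two new bonds stand relative to the path as a whole? For the bond at the methylene end, N5-C1 is half changed at 55% of the stretch of the path in which the bonds change. For the bond at the carbon with the two alkyl groups, N2-C4 is half changed at 54% of that stretch.

Now the product end, again with the eye on the two nitrogen to carbon contacts and on the energy. The computed path shows that at 98% of the stretch of the path in which the bonds change the electronic energy at B3LYP-D3(BJ)/def2-SVP in the gas phase is 14.2 kcal/mol below the complex of the two partners, with N5-C1 at 1.57 Å (bond order 0.92), N2-C4 at 1.61 Å (0.89).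

What remains is the height of the climb, written down once in full for later look-up. The geometry level itself yields a 19.0 kcal/mol barrier in electronic energy above the complex of the two partners at B3LYP-D3(BJ)/def2-SVP in the gas phase. The single point on the same geometries comes out as a 24.4 kcal/mol barrier in electronic energy above the complex of the two partners at ωB97M-V/def2-TZVP//B3LYP-D3(BJ)/def2-SVP in the gas phase.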